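The forecaster could see the two structures, the level and the medium. It could see no number of the calculation.

The reaction as drawn is `C[N:3]=[N+:6]=[N-:9].c1cc(C[C:8]#[CH:5])co1>>C[n:3]1[n:6][n:9][cH:5][c:8]1Cc1ccoc1`.

As drawn, from left to right, this step is a 1,3-dipolar cycloaddition of an azide to an alkyne.

Partner A is `C[N:3]=[N+:6]=[N-:9]`, which bears N3, N6 and N9, and partner B is `[CH:5]#[C:8]Cc1ccoc1`, which bears C5 and C8. N3 carries the methyl group and N9 is the free end of the azide chain. C5 is the terminal alkyne carbon, with its hydrogen, and C8 carries the methylene group that leads to the furan ring. N3-C8 and N9-C5 form, and with them a ring of five atoms closes.

What height of barrier might one guess from these structures? The forecaster judged both partners to be unactivated. It reasoned that the methylene group would insulate the furan ring from the triple bond. The forecaster thought this orientation slightly disfavoured, with N3 set against the internal carbon C8. It expected a barrier a little above that of the opposite orientation.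

What of the geometry? The forecaster mistook N9 for the more nucleophilic end of the azide, which is in fact the substituted nitrogen N3. It judged C5 the more electrophilic alkyne carbon, probably wrongly, since an alkyl group usually makes the terminal carbon the more nucleophilic one. On the forecaster's premises, N9-C5 should then be the shorter of the two forming bonds. The forecaster argued that the methyl group and the furylmethyl group would lengthen N3-C8 further. It reasoned that both bonds would still be long and the azide only partly bent. It concluded that the transition state would be central.

How long are the two forming bonds at the saddle point? The optimised structure has an N3-C8 distance of 2.23 Å at the transition state. The forecast of 2.30 Å for N3-C8 came out 0.07 Å too long, which counts as a hit. The other new bond stands at an N9-C5 distance of 2.13 Å. The forecast of 2.15 Å for N9-C5 came out 0.02 Å too long, which counts as a hit. For scale, the path ends with an N3-C8 distance of 1.36 Å at the product end of the path and an N9-C5 distance of 1.36 Å.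

How far have the bonds come at that point? The bond orders are of Wiberg's kind, in the IAO basis and the charges are IAO charges, at B3LYP-D3(BJ)/def2-SVP. The two new contacts carry a bond order of 0.26 for N3-C8 at the transition state and a bond order of 0.33 for N9-C5. Inside the partners, the same structure has a bond order of 1.48 for N3-N6, a bond order of 2.08 for N6-N9 and a bond order of 2.54 for C8-C5. Measured along the whole path, N3-C8 stands at 20% of its change in bond order, and N9-C5 stands at 24% of its change in bond order. The two forming bonds have made 22% of their change in bond order on average. At the transition state, N9-C5 and N3-C8 are about equally far along. The blind forecast that the transition state would be central does not hold: the saddle point is early.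

Which way does charge pass between the partners? The frontier orbitals come first. The gap from the HOMO of partner A to the LUMO of partner B at B3LYP-D3(BJ)/def2-SVP, 7.2 eV, is larger than the gap from the HOMO of partner B to the LUMO of partner A at B3LYP-D3(BJ)/def2-SVP, 5.6 eV. At the saddle point itself, partner B has given up 0.03 e of charge at the transition state, and partner A has taken up 0.03 e of charge at the transition state.

What remains is the energy. Unless something else is named, barriers are counted from the complex of the two partners and given in free energy (harmonic, 1 atm), in the gas phase, at ωB97M-V/def2-TZVP//B3LYP-D3(BJ)/def2-SVP. The path has a single stage. Across it the calculation has a -63.8 kcal/mol reaction energy at ωB97M-V/def2-TZVP//B3LYP-D3(BJ)/def2-SVP in the gas phase, in free energy (harmonic, 1 atm), between the minima at the two ends of the path.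

What does it cost to bring the partners to the saddle point? Their distortion is one part of the answer, and here the electronic distortion energy of partner A at B3LYP-D3(BJ)/def2-SVP in the gas phase, 18.8 kcal/mol, is larger than that of partner B, 8.1 kcal/mol. The 18.8 kcal/mol of electronic energy to distort partner A, the 8.1 kcal/mol of electronic energy to distort partner B and the electronic interaction energy of -14.3 kcal/mol between them add up to the barrier of 12.6 kcal/mol in electronic energy above the separated molecules at B3LYP-D3(BJ)/def2-SVP in the gas phase.

The climb from the complex is the last question. The calculation arrives at a 26.0 kcal/mol barrier at ωB97M-V/def2-TZVP//B3LYP-D3(BJ)/def2-SVP in the gas phase, in free energy (harmonic, 1 atm), above the complex of the two partners. The blind forecast of 26.5 kcal/mol for the barrier in free energy (harmonic, 1 atm) above the complex of the two partners at ωB97M-V/def2-TZVP//B3LYP-D3(BJ)/def2-SVP in the gas phase came out 0.5 kcal/mol too high, which counts as a hit.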